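`C[C@@H:4]1[C:5](=O)[CH:8]=[C:9]1c1c(F)c(F)c(F)c(F)c1F>>C/[CH:4]=[C:9](/c1c(F)c(F)c(F)c(F)c1F)[CH:8]=[C:5]=O`

`C[C@@H:4]1[C:5](=O)[CH:8]=[C:9]1c1ncco1>>C/[CH:4]=[C:9](/c1ncco1)[CH:8]=[C:5]=O`

Taken from left to right as drawn, the one reaction is an electrocyclic ring opening of a cyclobutenone to a vinylketene and so is the other.

One swap between the two drawings: the group on C9 is pentafluorophenyl in the pentafluorophenyl member and oxazol-2-yl in the oxazol-2-yl member. The rest of the two drawings is the same, and one account covers both.

Left-hand side: a cyclobutenone, with ring atoms C4, C5, C8 and C9 bonded in that sequence. C5 is the carbonyl carbon, C8 and C9 share the ring double bond, and C4 carries a methyl group and a hydrogen. Right-hand side: a vinylketene, an open chain of C4, C9, C8 and C5, with the methyl group on C4 and the oxygen on C5.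

The bonds: C5-C4 breaks, and the four-membered ring is gone. C9-C4 rises to a double bond. C5-C8 rises to a double bond, which gives C5 two double bonds, one to C8 and one to oxygen. C8-C9 drops to a single bond.

Now the varied group. In both members it is bonded directly to C9 on the left-hand side and on the right-hand side: it sits on an atom whose bonds change. C4 and C8 are the neighbours of C9 on each side, and C5 lies two bonds from C9 on each side. The pentafluorophenyl group attaches through its one ring carbon bearing no fluorine, the oxazol-2-yl group through the ring carbon between nitrogen and oxygen.

Right-hand side less left-hand side, taken between the reactant and the product, each at its lowest located minimum: that is either member's reaction energy; which member has the lower, that is the more negative, reaction energy is said only for differences above 1.0 kcal/mol; structures are not part of the comparison: reactants and products are the gas-phase ones in both media; only the medium changes; the reaction energies stay electronic and at B3LYP-D3(BJ)/def2-SVP.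

The pentafluorophenyl member's reaction energy in the gas phase amounts to 0.5 kcal/mol, the oxazol-2-yl member's to -3.2 kcal/mol; the oxazol-2-yl member's reaction energy is the lower of the two, by 3.7 kcal/mol.

The reaction energies in a conductor-like polarizable continuum model of toluene are 1.2 kcal/mol (the pentafluorophenyl member) and -2.0 kcal/mol (the oxazol-2-yl member): the oxazol-2-yl member is lower in reaction energy by 3.2 kcal/mol.

On paper, the oxazol-2-yl member's reaction forwards and the pentafluorophenyl member's backwards add up to an exchange, whose energy is the oxazol-2-yl member's reaction energy less the pentafluorophenyl member's.

As the medium changes, the pentafluorophenyl member's reaction energy shifts by +0.7 kcal/mol, the oxazol-2-yl member's by +1.2 kcal/mol; that takes the difference from -3.7 kcal/mol to -3.2 kcal/mol: a change of 0.5 kcal/mol.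

In this class, where 275 pairs of 256 reactions are counted, one reaction energy shifts by 1.0 kcal/mol and a pair's difference by 0.3 kcal/mol (median sizes); in eight pairs out of ten the difference changes by 0.5 kcal/mol at most; for the 198 pairs that can be ranked in the gas phase, the ranking in the conductor-like model of toluene is the same in 188, reversed in none and too close to call in 10; this pair is part of that count.

For one more pair from the class, take the difference in the conductor-like model of toluene to be its value in the gas phase: within 0.5 kcal/mol of that value eight times out of ten; in 188 of the 198 ranked pairs the lower member stays the same; for a single reaction energy the median shift is 1.0 kcal/mol, two times the difference's 0.3 kcal/mol or more; the 0.5 kcal/mol reflects how the differences scatter, not how accurate the continuum model is.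

In this pair the difference changes by 0.5 kcal/mol, within the rule's 0.5 kcal/mol; the ranking is the same both times: the oxazol-2-yl member lies lower in the gas phase and in the conductor-like model of toluene.

How often such an estimate holds was counted on some computed cases of the class; for further cases it may hold less often.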